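`CC(C)[N:1]=[N+:7]=[N-:9].C[C:4](C)=[CH:8]OC(F)(F)F`

The question is what exchanging the isopropyl group on N1 of the azide for a 4-chlorophenyl group does to this cycloaddition: `CC(C)[N:1]=[N+:7]=[N-:9].C[C:4](C)=[CH:8]OC(F)(F)F>>CC(C)[N:1]1[N:7]=[N:9][C@H:8](OC(F)(F)F)[C:4]1(C)C`.

The isopropyl azide `CC(C)[N:1]=[N+:7]=[N-:9]` carries its group on N1, and the alkene `C[C:4](C)=[CH:8]OC(F)(F)F` has two methyl groups on C4 and a trifluoromethoxy group on C8. In the other member the azide is `Clc1ccc([N:1]=[N+:7]=[N-:9])cc1`, with the 4-chlorophenyl group bonded to N1 and the alkene unchanged. Two bonds form, N1-C4 and N9-C8. The group that varies sits on N1, an atom of one forming bond.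

From the structures one would expect the filled orbital of the alkene to feed the empty orbital of the azide. The forecaster reasoned that the isopropyl group would raise that accepting orbital. It argued that the 4-chlorophenyl group would lower it and would spread the negative charge arriving on the azide. The forecaster concluded that the 4-chlorophenyl member would have the lower barrier, and it guessed the size of the gap as well.

Unless something else is named, barriers are counted from the separated molecules and given in electronic energy, in the gas phase, at ωB97M-V/def2-TZVP//B3LYP-D3(BJ)/def2-SVP. The blind forecast that the 4-chlorophenyl member would have the lower barrier holds: the barrier in electronic energy above the separated molecules at ωB97M-V/def2-TZVP//B3LYP-D3(BJ)/def2-SVP in the gas phase for the 4-chlorophenyl member, 21.8 kcal/mol, is lower than that for the isopropyl member, 22.9 kcal/mol. On the size of the gap, the blind forecast of 3.0 kcal/mol for the gap by which the 4-chlorophenyl member would lie below the other, both barriers taken in electronic energy above the separated molecules at ωB97M-V/def2-TZVP//B3LYP-D3(BJ)/def2-SVP in the gas phase, came out 1.9 kcal/mol too large, which counts as a hit. From one member to the other, the barrier in electronic energy above the separated molecules at ωB97M-V/def2-TZVP//B3LYP-D3(BJ)/def2-SVP in the gas phase of the isopropyl member lies 1.1 kcal/mol above that of the 4-chlorophenyl member.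

The transition states come next. Bond orders are Wiberg bond orders in the IAO basis, at B3LYP-D3(BJ)/def2-SVP. The varied group stands on N1. The bond to ask about there is N1-C4, and then N9-C8. The two members are about the same in the mean share of their change in bond order that the two forming bonds have made, the share of its change in bond order that N1-C4 has made and the share of its change in bond order that N9-C8 has made, all at the transition state. On the position along the path, the transition state is early in both members. The two forming bonds can then be set against each other within a member. N9-C8 and N1-C4 are about equally far along at the transition state of the isopropyl member. For how evenly the bonds change across the pair, the synchronicity at the transition state of the 4-chlorophenyl member, 0.86, is smaller than that at the transition state of the isopropyl member, 0.94.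

The step ends in the five-membered ring of `CC(C)N1N=N[C@H](OC(F)(F)F)C1(C)C` and its 4-chlorophenyl counterpart `CC1(C)[C@H](OC(F)(F)F)N=NN1c1ccc(Cl)cc1`. The reaction energy in electronic energy between the separate, relaxed molecules of the two sides at ωB97M-V/def2-TZVP//B3LYP-D3(BJ)/def2-SVP in the gas phase for the isopropyl member, -29.9 kcal/mol, is lower than that for the 4-chlorophenyl member, -28.4 kcal/mol.

One further comparison concerns the barriers themselves. The barrier in electronic energy above the separated molecules at B3LYP-D3(BJ)/def2-SVP in the gas phase for the 4-chlorophenyl member, 16.0 kcal/mol, and that for the isopropyl member, 16.7 kcal/mol, are about the same.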